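`C/[C:4]([O+:9]=[CH2:6])=[C:1](\[O-:8])[CH2:5]N`

Let us put the bonds on the board. C6-C5 forms, and C5-C1 breaks. That is the whole skeleton change, and everything else is a shift of bond order around it. The reactant is `C/[C:4]([O+:9]=[CH2:6])=[C:1](\[O-:8])[CH2:5]N` and the product is `C[C:4]([O:9][CH2:6][CH2:5]N)=[C:1]=[O:8]`.

We read the reactant as drawn. C4 and C1 share a double bond. C4 carries a methyl group and the positively charged oxygen O9, which is doubly bonded to the methylene carbon C6. C1 carries the negatively charged oxygen O8 and the methylene carbon C5, and C5 holds the amino group. In the product C5 has left C1 and is attached to C6, so the chain now runs from O9 through C6 and C5 to the nitrogen. The formal charges are gone. C1 keeps two neighbours only, C4 and O8, each joined to it by a double bond. C1-O8 rises to a double bond, and C6-O9 drops to a single bond.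

So the aminomethyl carbon moves from one carbon to another within the same molecule. What do we want to know? Where do the atoms stand at the start of the stretch in which the bonds change, and what is the energy there? Where on that stretch does the transition state lie? How far has each of the two bonds come at that place? And how high is the barrier?

We fix our conventions. For the energies, unless something else is named, an energy here is an electronic energy at B3LYP-D3(BJ)/def2-SVP in the gas phase, and a barrier is counted from the minimum at the reactant end of the path. For the bonding, charges are IAO charges and bond orders are Wiberg bond orders in the IAO basis.

Now we walk the path from the reactant end, and we keep our eyes on two distances: the gap from C5 to C6 and the bond from C5 to C1. In the calculation, at 1% of the stretch of the path in which the bonds change the electronic energy at B3LYP-D3(BJ)/def2-SVP in the gas phase is 13.3 kcal/mol above the minimum at the reactant end of the path, with C6-C5 at 2.72 Å (bond order 0.03), C5-C1 at 1.60 Å (0.88).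

Next we look for the top of the profile, watching the same two contacts around C5. As for its position, the transition state lies at 48% of the stretch of the path in which the bonds change. The computed path shows that at 48% of the stretch of the path in which the bonds change the electronic energy at B3LYP-D3(BJ)/def2-SVP in the gas phase is 29.6 kcal/mol above the minimum at the reactant end of the path, with C6-C5 at 2.30 Å (bond order 0.32), C5-C1 at 2.05 Å (0.42).

Do the bonds change in separate phases? The calculation finds that along the path the bonds change in one stage. Which of the two has come further at the top? Here at the transition state, C6-C5 is less advanced than C5-C1. And how is the saddle point placed overall? By the bond orders, judged by how far the bond changes have come, the transition state is central.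

We can also ask each bond on its own where its midpoint falls. For the breaking bond, C5-C1 reaches half of its change at 44% of the stretch of the path in which the bonds change. For the forming bond, C6-C5 reaches half of its change at 60% of that stretch.

That leaves the height. The path's own top corresponds to a 29.6 kcal/mol barrier in electronic energy above the minimum at the reactant end of the path at B3LYP-D3(BJ)/def2-SVP in the gas phase. On the same geometries, the second method yields a 25.3 kcal/mol barrier in electronic energy above the minimum at the reactant end of the path at ωB97M-V/def2-TZVP//B3LYP-D3(BJ)/def2-SVP in the gas phase.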